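`C[CH:6]=[CH2:4].N#C[CH:9](N)[NH2:5]`

Which bonds have to be made and broken among C6, C4, C9, N5, H9 and H5 in `C[CH:6]=[CH2:4].N#C[CH:9](N)[NH2:5]>>[H]/[N:5]=[C:9](/N)C#N.C[CH2:6][CH3:4]`? This step is classed by the bonds that change in it: two carbon-hydrogen bonds form, a carbon-hydrogen bond breaks, a hydrogen-nitrogen bond breaks, a carbon-nitrogen single bond becomes a double bond and a carbon-carbon double bond becomes a single bond; the other members are steps that start from two molecules, taken from a public data set and computed anew, that share this pattern. In the steps of one class the same bonds change and the same ones share an atom; the members have at most 10 non-hydrogen atoms.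

What are the two molecules? One is propene: C6 carries a methyl group and one hydrogen, and C4 is the methylene end of the double bond. The other has a saturated carbon, C9, that bears a cyano group, an unlabelled amino group, the amino group of N5 and the hydrogen H9. N5 carries H5 and one further hydrogen.

Where does each hydrogen go? H9 moves from C9 to C6: H9-C9 breaks and C6-H9 forms. In the same step, H5 moves from N5 to C4: H5-N5 breaks and C4-H5 forms.

What happens between the heavy atoms? C6-C4 drops to a single bond and C9-N5 rises to a double bond. At the saddle point the reacting atoms form a ring of six atoms: C6, C4, H5, N5, C9 and H9.

What is new in the products? One is an imine: N5 now bears one hydrogen, and C9 bears the cyano group and the amino group, with no hydrogen. The other is propane, with two hydrogens on C6 and three on C4.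

Both barriers are electronic energies in the gas phase, counted from the separated molecules, on geometries from B3LYP-D3(BJ)/def2-SVP. +13.6 kcal/mol: by so much this step's barrier moves from B3LYP-D3(BJ)/def2-SVP, 28.4 kcal/mol, to ωB97M-V/def2-TZVP, 42.0 kcal/mol. Of its class 62 steps are computed alike: for them that move has a median of +10.6 kcal/mol, and eight of ten lie between +9.3 kcal/mol and +12.2 kcal/mol: this step lies over the upper end of that span. An estimate for a next step of the class computed alike: its barrier at B3LYP-D3(BJ)/def2-SVP and the class's median on top, 1.6 kcal/mol either way, for the barrier at ωB97M-V/def2-TZVP; eight of ten or more of the counted steps bear that out. If nothing is added, this step's barrier at B3LYP-D3(BJ)/def2-SVP is 13.6 kcal/mol off the one at ωB97M-V/def2-TZVP; the class's median added gives a sum of 39.0 kcal/mol, 3.0 kcal/mol away: outside the allowance. The 62 steps counted include this step.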